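`[CH:1]#[N+:9][CH2-:2].CO[CH:7]=[CH2:8]>>CO[C@@H:7]1[CH:1]=[N:9][CH2:2][CH2:8]1`
`[CH:1]#[N+:9][CH2-:2].N#CC[CH:7]=[CH2:8]>>N#CC[C@H:7]1[CH:1]=[N:9][CH2:2][CH2:8]1`

The pair shown is made of two reactions of a single class: each time, from left to right as drawn, a 1,3-dipolar cycloaddition of a nitrile ylide to an alkene.

The single change between the two structures is the group on C7: the methoxy member carries a methoxy group there, the cyanomethyl member a cyanomethyl group. On the left-hand side of each reaction stand two molecules, the nitrile ylide and an alkene with its double bond between C7 and C8. In the ylide, N9 has a positive formal charge and C2 a negative one. The right-hand side of each reaction is a single molecule with a five-membered ring. In both members, C1-C7 and C2-C8 are new bonds, and C7-C8 drops to a single bond. The triple bond of the ylide is a double bond in the product, and the formal charges are gone. The changed group sits on C7, an atom whose bonds change, on both sides: on an alkene carbon at the left, on a ring carbon at the right, attached through its oxygen in the methoxy member and through its methylene carbon in the cyanomethyl member.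

Right-hand side less left-hand side, taken between the separate, relaxed molecules of the two sides: that is either member's reaction energy; the same structures, those optimised at B3LYP-D3(BJ)/def2-SVP, are used at both levels; lower means further towards the negative; at 1.0 kcal/mol or less apart, two reaction energies are too close to call; the reaction energies compared are electronic ones, for the gas phase. At B3LYP/def2-SVP, -59.8 kcal/mol is computed as the reaction energy of the methoxy member, -65.4 kcal/mol as that of the cyanomethyl member: the cyanomethyl member is lower in reaction energy by 5.6 kcal/mol. At B3LYP-D3(BJ)/def2-SVP the methoxy member shows a reaction energy of -64.4 kcal/mol, the cyanomethyl member one of -70.5 kcal/mol; the difference comes to 6.1 kcal/mol, and the lower value belongs to the cyanomethyl member. The difference, the cyanomethyl member's reaction energy less the methoxy member's, is what a formal exchange would cost or give: the cyanomethyl member's reaction forwards together with the methoxy member's backwards. From B3LYP/def2-SVP to B3LYP-D3(BJ)/def2-SVP, -4.6 kcal/mol is the shift of the methoxy member's reaction energy and -5.1 kcal/mol that of the cyanomethyl member's; the difference between the two changes by 0.5 kcal/mol, from -5.6 kcal/mol to -6.1 kcal/mol. From 315 reactions of this class 328 pairs were formed and counted: a pair's difference changes by a median of 0.7 kcal/mol, against 7.4 kcal/mol for a reaction energy alone, both as sizes; in eight pairs out of ten the change is 1.3 kcal/mol or less; of 192 pairs with a lower member at B3LYP/def2-SVP, that member is still the lower at B3LYP-D3(BJ)/def2-SVP in 170, the other one in 2, and the call is too close in 20; the pairs counted for the class include this pair. In the case of one more pair from this class, take the difference as it stands at B3LYP/def2-SVP and use that value at B3LYP-D3(BJ)/def2-SVP: eight pairs out of ten stay within 1.3 kcal/mol; in 170 of the 192 ranked pairs the lower member stays the same; single reaction energies are shifted at least twice as much, 7.4 kcal/mol against 0.7 kcal/mol in the median; the accuracy of either level is not what these counts test. The rule, applied to this pair, misses by 0.5 kcal/mol, within the 1.3 kcal/mol allowed; the ranking is the same both times: the cyanomethyl member lies lower at B3LYP/def2-SVP and at B3LYP-D3(BJ)/def2-SVP.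

How often such an estimate holds was counted on some computed cases of the class; for further cases it may hold less often.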